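`CC(=O)c1ccc([C:5]2=[C:2](Cl)[C:4](=[O:10])[C:3](=[O:9])[O:1]2)cc1>>CC(=O)c1ccc([C:5]([C:2](Cl)=[C:4]=[O:10])=[O:1])cc1.[C-:3]#[O+:9]`

`F[C:5]1=[C:2](Cl)[C:4](=[O:10])[C:3](=[O:9])[O:1]1>>[O+:9]#[C-:3].F[C:5](=[O:1])[C:2](Cl)=[C:4]=[O:10]`

Taken from left to right as drawn, each of the two reactions is a loss of carbon monoxide from a furan-2,3-dione to an alpha-oxoketene.

Same in both the 4-acetylphenyl member and the fluoro member: the left-hand side is one molecule, built on a five-membered ring of O1, C3, C4, C2 and C5, with chlorine on C2, O10 on C4 and O9 on C3. The right-hand side is two molecules. One is carbon monoxide, made of C3 and O9. The other is an open chain running from O1 through C5 and C2 to C4, with O10 at its end and the chlorine still on C2.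

Two ring bonds break: O1-C3 and C3-C4. No bond forms between atoms that were unconnected on the left-hand side. The drawn changes among the remaining connections are these: O1-C5 rises to a double bond, C4-C2 rises to a double bond, C3-O9 rises to a triple bond, and C2-C5 drops to a single bond.

The one group changed is the substituent on C5: a 4-acetylphenyl group in the 4-acetylphenyl member, a fluorine atom in the fluoro member. On both sides of each reaction it stands directly on C5, an atom whose bonds change, and C5 is next to O1, which loses its bond to C3. In the 4-acetylphenyl member a benzene ring carbon is what is bonded to C5, and the acetyl stands para to C5 on that benzene ring.

The reaction energies compared are electronic ones, from the single level B3LYP-D3(BJ)/def2-SVP; the same structures, those optimised in the gas phase, are used in both media; both reaction energies are defined alike: the difference between the separate, relaxed molecules of the two sides, with the left-hand side subtracted; lower means more negative or less positive, and a lower member is named only where the two differ by more than 1.0 kcal/mol.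

In the gas phase, 28.8 kcal/mol is computed as the reaction energy of the 4-acetylphenyl member, 8.6 kcal/mol as that of the fluoro member: the fluoro member is lower in reaction energy by 20.2 kcal/mol.

The reaction energies in a conductor-like polarizable continuum model of acetonitrile are 30.7 kcal/mol (the 4-acetylphenyl member) and 9.5 kcal/mol (the fluoro member); the fluoro member's reaction energy is the lower of the two, by 21.2 kcal/mol.

Run the fluoro member's reaction forwards and the 4-acetylphenyl member's backwards, on paper: the energy of that exchange is the fluoro member's reaction energy less the 4-acetylphenyl member's.

Putting the conductor-like model of acetonitrile in place of the gas phase shifts the 4-acetylphenyl member's reaction energy by +1.9 kcal/mol and the fluoro member's by +0.9 kcal/mol; the difference was -20.2 kcal/mol and becomes -21.2 kcal/mol: a change of 1.0 kcal/mol.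

For this class the count runs over 387 pairs, which draw on 281 reactions: the median shift of a reaction energy is 1.8 kcal/mol in size, the median change of a difference 0.4 kcal/mol; eight in ten differences change by 1.0 kcal/mol or less; of 227 pairs with a lower member in the gas phase, that member is still the lower in the conductor-like model of acetonitrile in 215, the other one in 1, and the call is too close in 11; this pair was itself counted for the class.

Given a further pair from this class, take the difference in the conductor-like model of acetonitrile to be its value in the gas phase: within 1.0 kcal/mol of that value eight times out of ten; of the 227 ranked pairs the ranking survives in 215; single reaction energies are shifted at least twice as much, 1.8 kcal/mol against 0.4 kcal/mol in the median; whether the continuum model is right in itself, these counts do not say.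

This pair: a change of 1.0 kcal/mol in the difference, within the 1.0 kcal/mol that covers eight pairs in ten; and the fluoro member keeps the lower reaction energy from the gas phase to the conductor-like model of acetonitrile.

How often such an estimate holds was counted on some computed cases of the class; for further cases it may hold less often.

B3LYP-D3(BJ)/def2-SVP puts the gas-phase reaction energies too high: on the same geometries ωB97M-V/def2-TZVP gives +20.1 kcal/mol for the 4-acetylphenyl member and +2.3 kcal/mol for the fluoro member.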